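Notes for later, on one step. The forecaster could see the structures, the bonds that change, the level and the medium. It could see no number of the calculation: no energy, no length, no bond order. The drawing in front of it was this: `C[Si](C)(C)O[C:3]1=[CH:5][CH2:1][S:7](=O)(=O)[C@@H:6]1C>>C[Si](C)(C)O/[C:3](=[CH:6]/C)[CH:5]=[CH2:1].O=[S:7]=O`.

The step drawn here, read from left to right, is a cheletropic loss of sulfur dioxide from a 3-sulfolene to a diene.

Reading it off by hand. The reactant holds a five-membered ring. S7 carries two oxygens and is bonded to C1 and C6. C1 is a methylene carbon, and C6 carries a methyl group and one hydrogen. C3 and C5 share the ring double bond, C3 carries the oxygen of the trimethylsilyl ether, and C5 carries one hydrogen. On the product side S7 has left as sulfur dioxide. Two bonds break, C6-S7 and C1-S7. C3-C5 drops to a single bond, while C6-C3 and C5-C1 each rise to a double bond. What stays behind is an open chain with the silyl ether on C3 and the methyl group on C6.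

So two things have to be worked out from the drawing. How high should the barrier be, and what should the transition state look like?

The forecaster reasoned that both carbon-sulfur bonds should break in one concerted event. It thought that losing a stable small molecule this way should cost well below a simple homolysis. It argued that the oxygen on C3 should stabilise the growing diene. The forecaster assumed that this donor and the methyl group would both bring the barrier down from that of the parent ring. The forecaster thought that the methyl group would make C6-S7 the weaker bond. It expected C6-S7 to break ahead of C1-S7, so C6-S7 should be the longer of the two at the transition state. The forecaster judged that both bonds would be only partly stretched there, and it concluded that the transition state should be central.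

Now the calculation. Unless something else is named, an energy here is an electronic energy at ωB97M-V/def2-TZVP on geometries from B3LYP-D3(BJ)/def2-SVP in the gas phase, and a barrier is counted from the reactant at its lowest located minimum. How high is the step? The climb comes out as a 35.1 kcal/mol barrier in electronic energy above the reactant at its lowest located minimum at ωB97M-V/def2-TZVP//B3LYP-D3(BJ)/def2-SVP in the gas phase. The blind forecast of 30.0 kcal/mol for the barrier in electronic energy above the reactant at its lowest located minimum at ωB97M-V/def2-TZVP//B3LYP-D3(BJ)/def2-SVP in the gas phase was 5.1 kcal/mol too low.

Then geometry. How far do the two carbon-sulfur bonds stretch? The ring has C6-S7 at 1.85 Å at the reactant end of the path and C1-S7 at 1.84 Å. For the bond to the carbon with the methyl group, the optimised structure has C6-S7 at 2.10 Å at the transition state. The forecast of 2.50 Å for C6-S7 was 0.40 Å too long. For the bond to the methylene carbon, the same structure has C1-S7 at 2.46 Å. The forecast of 2.20 Å for C1-S7 was 0.26 Å too short.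

Bond orders and charges come in at this point. The bond orders are of Wiberg's kind, in the IAO basis and the charges are IAO charges, at B3LYP-D3(BJ)/def2-SVP. The two breaking bonds stand as C6-S7 with a bond order of 0.50 at the transition state and C1-S7 with a bond order of 0.28. Along the carbon chain the calculation has C6-C3 with a bond order of 1.17, C5-C1 with a bond order of 1.44 and C3-C5 with a bond order of 1.42.

On to the atoms. The sulfur appears as S7 with a charge of 1.90 e at the reactant end of the path and S7 with a charge of 1.50 e at the transition state. For the methylene carbon the pair is C1 with a charge of -0.43 e at the reactant end of the path and C1 with a charge of -0.28 e at the transition state. The carbon with the methyl group has C6 with a charge of -0.30 e at the reactant end of the path and C6 with a charge of -0.24 e at the transition state.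

What shape does the path have? The path runs in one stage. Along the path C6-S7 lags behind C1-S7. How far each bond has come is the next thing to read. C6-S7 has covered 37% of the way to its product bond order at the transition state, and C1-S7 has covered 63% of the way to its product bond order. The step runs with a synchronicity of 0.74 at the transition state. On average the two breaking bonds stand at 50% of their change in bond order at the transition state. The blind forecast that the transition state would be central holds: the transition state is central.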